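The forecaster thought at once of a methyl group handed over across a double bond, and it expected nothing about that to be easy. The two reactants are `O[NH:2][CH3:6]` and `C/[CH:1]=[CH:4]\O`, and the product is `C[CH:1]([C@@H:4](O)[NH:2]O)[CH3:6]`. Read off the drawings, C6-N2 breaks, C6-C1 forms and N2-C4 forms, so the methyl carbon and the nitrogen that carried it are both bonded to the former alkene in the product. C4-C1, drawn double in the enol, drops to a single bond. The four reacting atoms close a ring of four at the transition state.

The forecaster reasoned that a methyl carbon has neither a lone pair nor a pi system with which to bridge two centres. It pictured C6 as a five-coordinate carbon caught between N2 and C1, and it expected that distortion to cost a great deal. The forecaster argued that the nitrogen should have some nucleophilic character toward C4, and that the polarised double bond should put some negative character on C1. It thought that these features would help somewhat but could not remove the basic cost of a four-centre methyl shuttle, so it expected a very high barrier. The forecaster judged the product only moderately more stable than the reactants, since it reasoned that one carbon-nitrogen bond is traded for another and a pi bond for a sigma bond. The forecaster concluded that the transition state should be central. It expected C6-N2 to be clearly stretched there, and it expected N2-C4 to be still long, as it thought a synchronous four-centre exchange would look.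

Now the geometry of the saddle point. The calculation gives 2.54 Å for C6-C1 and 1.55 Å for N2-C4 and 1.99 Å for C6-N2 at the transition state. Lengths alone say nothing on bonding, and for that a convention is needed: the charges are IAO charges and the bond orders are of Wiberg's kind, in the IAO basis, at B3LYP-D3(BJ)/def2-SVP on the data set's geometries. On how far the two bonds to nitrogen have come: N2-C4 stands at 83% of its change in bond order at the transition state, and C6-N2 stands at 52% of its change in bond order. For the new carbon-carbon bond, C6-C1 stands at 40% of its change in bond order. The calculation also gives a bond order of 1.12 for C4-C1. Over the whole set, the three forming and breaking bonds have made 58% of their change in bond order on average, and the calculation gives a synchronicity of 0.79 at the transition state. The charges it gives include C6 with a charge of -0.37 e at the transition state and C1 with a charge of -0.33 e.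

What does this four-membered arrangement cost? For the energies, barriers are counted from the separate reactants, each as the data set optimised it on its own; unless something else is named they are given in electronic energy, in the gas phase, at B3LYP-D3/TZVP. The RGD1 data set reports no path followed from this saddle point at a DFT level; it assigned the saddle point to this reaction with a trained classifier; the energies, at B3LYP-D3/TZVP, are the set's own, and the bond orders and charges are ours, at B3LYP-D3(BJ)/def2-SVP on the set's geometries. The calculation gives a barrier of 70.1 kcal/mol in electronic energy at B3LYP-D3/TZVP in the gas phase (above the separate reactants, each as the data set optimised it on its own). For the two sides it gives a reaction energy of -25.2 kcal/mol in electronic energy at B3LYP-D3/TZVP in the gas phase (between the molecules of the two sides, each as the data set optimised it on its own). For the way back it gives a reverse barrier of 95.3 kcal/mol in electronic energy at B3LYP-D3/TZVP in the gas phase (above the product as the data set optimised it on its own).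

That leaves the verdicts, item by item. On the barrier: the blind forecast of 68.0 kcal/mol for the barrier in electronic energy at B3LYP-D3/TZVP in the gas phase (above the separate reactants, each as the data set optimised it on its own) was 2.1 kcal/mol too low. On the position of the saddle point: the blind forecast that the transition state would be central holds: the saddle point is central. On the new bond to nitrogen: the blind forecast of 1.95 Å for N2-C4 at the transition state was 0.40 Å too long. On the bond between methyl carbon and nitrogen: the forecast of 2.15 Å for C6-N2 was 0.16 Å too long.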